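Student: How much does the barrier of this step depend on the level of theory?

Tutor: Let us begin with the drawing, since everything else hangs on it: `C1C[N+:7]([O-:9])=[CH:1]C1.COC(=O)C[C:6]#[C:4]C>>COC(=O)C[C:6]1=[C:4](C)[C@@H:1]2CCC[N:7]2[O:9]1`. On the left stands a five-membered ring. C1 is a ring carbon that carries one hydrogen and a double bond to the ring nitrogen N7. N7 bears the positive charge and also O9, which bears the negative charge. The second molecule has a triple bond between C4 and C6. C4 carries a methyl group, and C6 carries a methylene group that leads on to the methyl ester group. On the right, C1-C4 and O9-C6 are the two new bonds, and C1-N7 drops to a single bond. C4-C6 is drawn as a double bond in the product, and the new ring shares the bond between C1 and N7 with the old one. The step drawn here, read from left to right, is a 1,3-dipolar cycloaddition of a nitrone to an alkyne. At the saddle point the reacting atoms form a ring of five atoms.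

The saddle point and the minima on both sides were optimised at B3LYP-D3(BJ)/def2-SVP, and every other level is a single point on those geometries. The setting, unless another is named: electronic energy, B3LYP-D3(BJ)/def2-SVP, the gas phase, with a barrier measured from the separated molecules. So how far does each of the other levels shift the barrier, and in which direction?

Of the two other levels, take first the one that differs in its basis set alone. In the calculation, set against B3LYP-D3(BJ)/def2-SVP, B3LYP-D3(BJ)/6-31G(d)//B3LYP-D3(BJ)/def2-SVP moves the barrier, counted from the separated molecules, by 0.0 kcal/mol: the two values count as about the same; both barriers are in electronic energy in the gas phase. The remaining level differs in both parts of its name. On these same geometries, set against B3LYP-D3(BJ)/def2-SVP, M06-2X/6-311+G(d,p)//B3LYP-D3(BJ)/def2-SVP raises the barrier, counted from the separated molecules, by 5.1 kcal/mol; both barriers are in electronic energy in the gas phase.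

Now for the barriers themselves, level by level. Keeping the structures of the saddle point and of the minima on both sides as B3LYP-D3(BJ)/def2-SVP gave them, the barrier in electronic energy above the separated molecules in the gas phase is 6.6 kcal/mol at B3LYP-D3(BJ)/def2-SVP, 6.6 kcal/mol at B3LYP-D3(BJ)/6-31G(d) and 11.7 kcal/mol at M06-2X/6-311+G(d,p).

What about the whole step, from the two reactants on the left to the product `COC(=O)CC1=C(C)[C@@H]2CCCN2O1` on the right? Taking the levels in the same order, the calculation gives a reaction energy of -50.3 kcal/mol in electronic energy between the separate, relaxed molecules of the two sides at B3LYP-D3(BJ)/def2-SVP in the gas phase. Next in line stands a reaction energy of -51.9 kcal/mol in electronic energy between the separate, relaxed molecules of the two sides at B3LYP-D3(BJ)/6-31G(d)//B3LYP-D3(BJ)/def2-SVP in the gas phase. The third entry is a reaction energy of -49.3 kcal/mol in electronic energy between the separate, relaxed molecules of the two sides at M06-2X/6-311+G(d,p)//B3LYP-D3(BJ)/def2-SVP in the gas phase.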